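Student: How high is the barrier of this step, `C[C@@H]1[C@@H](C)[C@H:5]2[CH:6]=[CH:4][C@@H:3]1[N:7]=[N:8]2>>C[C@@H]1[C@@H](C)[CH:5]=[CH:6][CH:4]=[CH:3]1.[N:7]#[N:8]`, and which number do I quote?

Tutor: Start with what the drawing shows. C3 and C5 each carry one hydrogen and no other substituent. Each of them is bonded to a ring carbon that bears a methyl group, and those two methyl-bearing carbons are bonded to each other. C3 and C5 are also linked by a two-carbon bridge through C4 and C6, and by a two-nitrogen bridge through N7 and N8.

The step drawn here, read from left to right, is a retro-Diels-Alder loss of dinitrogen from the bridged adduct of an azine and an alkene or allene.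

Read across the arrow, C3-N7 breaks and N8-C5 breaks. C3-C4 rises to a double bond, C5-C6 rises to a double bond, and C6-C4 drops to a single bond. N7-N8 becomes the triple bond of dinitrogen.

What could one say before any calculation? From these structures one would expect a concerted, thermally allowed six-electron process. The forecaster reasoned that this should rank among the easiest losses of dinitrogen, and that opening the cage should ease the climb further. The forecaster argued that the very strong third bond of dinitrogen and a new conjugated diene should repay the two carbon-nitrogen single bonds, and that opening the cage should add to the release.

Now we need a reference point.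

The setting, unless another is named: electronic energy, ωB97M-V/def2-TZVP//B3LYP-D3(BJ)/def2-SVP, the gas phase, with a barrier measured from the reactant at its lowest located minimum.

The climb to the saddle point comes out as a barrier that comes to 10.2 kcal/mol above the reactant at its lowest located minimum, in electronic energy at ωB97M-V/def2-TZVP//B3LYP-D3(BJ)/def2-SVP in the gas phase.

The blind forecast of 22.0 kcal/mol for the barrier in electronic energy above the reactant at its lowest located minimum at ωB97M-V/def2-TZVP//B3LYP-D3(BJ)/def2-SVP in the gas phase lies 11.8 kcal/mol over the calculated value.

That is the bare electronic number, so let us go through the other kinds of energy one at a time. Zero-point energy is the vibrational energy that a molecule retains even in its lowest vibrational state. Including it, the calculation arrives at a barrier that comes to 8.4 kcal/mol above the reactant at its lowest located minimum, in electronic energy with zero-point energy at ωB97M-V/def2-TZVP//B3LYP-D3(BJ)/def2-SVP in the gas phase.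

The barrier, counted from the reactant at its lowest located minimum, falls by 1.8 kcal/mol when electronic energy with zero-point energy takes the place of electronic energy at B3LYP-D3(BJ)/def2-SVP in the gas phase.

Enthalpy comes next, with a barrier that comes to 8.6 kcal/mol above the reactant at its lowest located minimum, in enthalpy at ωB97M-V/def2-TZVP//B3LYP-D3(BJ)/def2-SVP in the gas phase.

The barrier, counted from the reactant at its lowest located minimum, falls by 1.6 kcal/mol when enthalpy takes the place of electronic energy at B3LYP-D3(BJ)/def2-SVP in the gas phase.

Free energy brings a barrier that comes to 8.2 kcal/mol above the reactant at its lowest located minimum, in free energy (harmonic, 1 atm) at ωB97M-V/def2-TZVP//B3LYP-D3(BJ)/def2-SVP in the gas phase.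

The barrier, counted from the reactant at its lowest located minimum, falls by 2.0 kcal/mol when free energy (harmonic, 1 atm) takes the place of electronic energy at B3LYP-D3(BJ)/def2-SVP in the gas phase.

The treatment of the low modes follows, with a barrier that comes to 8.2 kcal/mol above the reactant at its lowest located minimum, in free energy (low modes after Grimme, 1 atm) at ωB97M-V/def2-TZVP//B3LYP-D3(BJ)/def2-SVP in the gas phase. A change of standard state gives a barrier that comes to 8.2 kcal/mol above the reactant at its lowest located minimum, in free energy (harmonic, 1 M) at ωB97M-V/def2-TZVP//B3LYP-D3(BJ)/def2-SVP in the gas phase. Both changes at once give a barrier that comes to 8.2 kcal/mol above the reactant at its lowest located minimum, in free energy (low modes after Grimme, 1 M) at ωB97M-V/def2-TZVP//B3LYP-D3(BJ)/def2-SVP in the gas phase.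

So much for the kind of energy. Now hold the structures fixed and change the method.

Keeping the structures of the saddle point and of the minima on both sides as B3LYP-D3(BJ)/def2-SVP gave them, the barrier in electronic energy above the reactant at its lowest located minimum in the gas phase is 6.8 kcal/mol at B3LYP-D3(BJ)/def2-SVP, 6.1 kcal/mol at B3LYP/6-31G(d), 11.8 kcal/mol at ωB97X-D/def2-SVP and 10.2 kcal/mol at ωB97M-V/def2-TZVP.

Take the shifts one at a time.

With B3LYP-D3(BJ)/def2-SVP as the reference, B3LYP/6-31G(d)//B3LYP-D3(BJ)/def2-SVP moves the barrier, counted from the reactant at its lowest located minimum, by no more than 0.7 kcal/mol, in electronic energy in the gas phase: the two values count as about the same.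

With B3LYP-D3(BJ)/def2-SVP as the reference, ωB97X-D/def2-SVP//B3LYP-D3(BJ)/def2-SVP gives a barrier, counted from the reactant at its lowest located minimum, that is 5.0 kcal/mol higher, in electronic energy in the gas phase.

Finally, where does the step lead?

The path ends at a reaction energy that comes to -35.7 kcal/mol between the minima at the two ends of the path, in electronic energy at B3LYP-D3(BJ)/def2-SVP in the gas phase.

The calculation also has a reaction energy that comes to -38.3 kcal/mol between the minima at the two ends of the path, in electronic energy at ωB97M-V/def2-TZVP//B3LYP-D3(BJ)/def2-SVP in the gas phase.

It further gives a reaction energy that comes to -37.4 kcal/mol between the separate, relaxed molecules of the two sides, in electronic energy at ωB97M-V/def2-TZVP//B3LYP-D3(BJ)/def2-SVP in the gas phase.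

The blind forecast of -42.0 kcal/mol for the reaction energy in electronic energy between the separate, relaxed molecules of the two sides at ωB97M-V/def2-TZVP//B3LYP-D3(BJ)/def2-SVP in the gas phase lies 4.6 kcal/mol under the calculated value.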